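Begin at the reactant end of the path, with every bond still as drawn. The molecule is `[H]/[N:8]=[N+](\C)[N:4]([CH2-:5])[C@@H:3](C)[NH2:2]`. What can be read off it? N4 stands in the middle: it carries the methylene carbon C5, which bears a formal negative charge, it is joined to a nitrogen with a formal positive charge and a methyl group, and it is joined to C3. That positive nitrogen is doubly bonded to N8. C3 carries a methyl group and the amino nitrogen N2, and one of the hydrogens on N2 is H2.

The products are `[H]/[N:2]=[CH:3]\C` and `CN([NH2:8])[N:4]=[CH2:5]`. What has to happen to get there? The molecule comes apart at C3, so N4-C3 breaks. H2 changes its owner: H2-N2 breaks and N8-H2 forms. In the drawn products N2 is doubly bonded to C3, N4 is doubly bonded to C5, and the double bond between N8 and the methyl-bearing nitrogen has become a single bond.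

A careful reader asks what is still open. Do the cleavage at C3 and the transfer of H2 run as one event or as separate ones? Where on the path does the energy reach its top? How high is that top?

Some conventions are needed to read any answer. For the bonds, bond orders are Wiberg bond orders in the IAO basis and charges are IAO charges. For the energies, barriers are counted from the minimum at the reactant end of the path; unless something else is named they are given in electronic energy, in the gas phase, at B3LYP-D3(BJ)/def2-SVP.

Now walk. The things to watch are the position of H2 between N2 and N8 and the distance from N4 to C3. Where do these atoms stand at a point in the opening part of the stretch, and what is the energy there? In the calculation, 25% into the stretch of the path in which the bonds change, the electronic energy at B3LYP-D3(BJ)/def2-SVP in the gas phase stands at 9.2 kcal/mol above the minimum at the reactant end of the path; N8-H2 is 1.71 Å long (bond order 0.17), N4-C3 is 1.79 Å long (0.62), H2-N2 is 1.05 Å long (0.73).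

Where is the top? On this path the transition state lies at 35% of the stretch of the path in which the bonds change. Is that an early or a late position, if one goes by the bonds themselves? By that measure, judged by how far the bond changes have come, the transition state is early.

How high is it? The saddle point stands for a barrier of 10.6 kcal/mol in electronic energy above the minimum at the reactant end of the path at B3LYP-D3(BJ)/def2-SVP in the gas phase. Does a second method on the same geometries give another height? It yields a barrier of 12.3 kcal/mol in electronic energy above the minimum at the reactant end of the path at ωB97M-V/def2-TZVP//B3LYP-D3(BJ)/def2-SVP in the gas phase.

Next, the question of sequence. For the cleavage at C3 and the new bond to hydrogen, along the path N4-C3 and N8-H2 change together. For the two bonds of H2, along the path H2-N2 and N8-H2 change together. How many stages does the path have? The computed bond orders show that along the path the bonds change in one stage.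

What is left is the product end. The things to check there are whether H2 has settled on N8, how distant C3 is from N4, how distant H2 is from N2, and where the energy stands relative to the start. At the end of the walk, 100% into the stretch of the path in which the bonds change, the electronic energy at B3LYP-D3(BJ)/def2-SVP in the gas phase stands at 19.7 kcal/mol below the minimum at the reactant end of the path; N8-H2 is 1.04 Å long (bond order 0.83), N4-C3 is 2.53 Å long (0.05), H2-N2 is 1.89 Å long (0.08).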